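`FC(F)(F)[C:4](=[CH:3]/[CH3:8])/[CH:2]=[CH:5]/c1ccccc1`

H8-C5 has to be made and H8-C8 has to be broken in `FC(F)(F)[C:4](=[CH:3]/[CH3:8])/[CH:2]=[CH:5]/c1ccccc1>>FC(F)(F)/[C:4]([CH:3]=[CH2:8])=[CH:2]/[CH2:5]c1ccccc1`. H8 starts on the methyl carbon C8 and ends on C5, the carbon that carries the phenyl ring. I walk the chain between them: C8, C3, C4, C2, C5. That is five carbons, and the reactant has its double bonds at C3-C4 and C2-C5. C8-C3 rises to a double bond. C4-C2 rises to a double bond. C3-C4 drops to a single bond. C2-C5 drops to a single bond. The trifluoromethyl group stays on C4. The phenyl ring stays on C5. As drawn, from left to right, this step is a [1,5]-sigmatropic hydrogen shift.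

Now I pin down the geometries. The saddle point and the minima on both sides were optimised at B3LYP-D3(BJ)/def2-SVP in gas phase. The levels B3LYP/def2-SVP and PBE0-D3(BJ)/def2-TZVP are single points on those geometries. I have three questions. How high is the saddle point above the reactant? How much does that number differ from level to level? What energy separates the two sides? I settle the terms for all of this: barriers are counted from the reactant at its lowest located minimum; unless something else is named they are given in electronic energy, in the gas phase, at B3LYP-D3(BJ)/def2-SVP.

I take the shifts now, and I start with the level whose name stands closest to the geometry's own. Going from B3LYP-D3(BJ)/def2-SVP to B3LYP/def2-SVP//B3LYP-D3(BJ)/def2-SVP, in electronic energy in the gas phase, raises the barrier, counted from the reactant at its lowest located minimum, by 1.1 kcal/mol. Next I change the functional and the basis set in one move. Going from B3LYP-D3(BJ)/def2-SVP to PBE0-D3(BJ)/def2-TZVP//B3LYP-D3(BJ)/def2-SVP, in electronic energy in the gas phase, lowers the barrier, counted from the reactant at its lowest located minimum, by 1.7 kcal/mol.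

I write out the barriers themselves, beginning from the geometry's own level and keeping the same order for the other two. With the saddle point and the minima on both sides kept as optimised at B3LYP-D3(BJ)/def2-SVP, the barrier in electronic energy above the reactant at its lowest located minimum in the gas phase comes to 37.2 kcal/mol at B3LYP-D3(BJ)/def2-SVP, 38.3 kcal/mol at B3LYP/def2-SVP and 35.5 kcal/mol at PBE0-D3(BJ)/def2-TZVP.

That leaves the third question, the two sides of the step. I note a reaction energy in electronic energy between the separate, relaxed molecules of the two sides at B3LYP-D3(BJ)/def2-SVP in the gas phase that comes to 7.5 kcal/mol. Beside it I put a reaction energy in electronic energy between the separate, relaxed molecules of the two sides at B3LYP/def2-SVP//B3LYP-D3(BJ)/def2-SVP in the gas phase that comes to 8.5 kcal/mol. I close with a reaction energy in electronic energy between the separate, relaxed molecules of the two sides at PBE0-D3(BJ)/def2-TZVP//B3LYP-D3(BJ)/def2-SVP in the gas phase that comes to 6.9 kcal/mol.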